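Bonds to make and break, read off the drawing `[H]/N=[C:6](\[N:1]=[C:2](\N)O)[NH:9]N>>N=[C:6]=[N:1][C@:2](N)(O)[NH:9]N`: N9-C2 forms and N9-C6 breaks. The steps of one class all share one pattern of changing bonds between the same elements; in this step a carbon-nitrogen bond forms, a carbon-nitrogen bond breaks, a carbon-nitrogen single bond becomes a double bond and a carbon-nitrogen double bond becomes a single bond; the members are steps that start from one molecule, taken from a public data set and computed anew. In the steps of one class the same bonds change and the same ones share an atom; the members have at most 10 non-hydrogen atoms.

Note to self on the start: the reactant `[H]/N=[C:6](\[N:1]=[C:2](\N)O)[NH:9]N` is an open chain. C6 carries three nitrogens: an imino group by a double bond, the hydrazino nitrogen N9 by a single bond, and the bridging N1 by a single bond. N1 links C6 to C2 and is double-bonded to C2. C2 also carries an amino group and a hydroxyl group. N9 bears one hydrogen and a terminal amino group. One molecule goes in and one comes out: the hydrazino group changes carbon, from C6 to C2, over the bridge N1. C2-N1 drops to a single bond and C6-N1 rises to a double bond. At the saddle point N9, C6, N1 and C2 make up a ring of four atoms. New in the product `N=[C:6]=[N:1][C@:2](N)(O)[NH:9]N`: C6 stands between two double bonds, one to the imino nitrogen and one to N1, a carbodiimide unit. C2 now bears four single bonds, to N1, N9, the amino group and the hydroxyl group, and is drawn as a stereocentre with a set configuration.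

On geometries from B3LYP-D3(BJ)/def2-SVP throughout: electronic energies in the gas phase, with barriers from the minimum at the reactant end of the path. This step's barrier is 45.3 kcal/mol at M06-2X/def2-TZVP and 43.8 kcal/mol at ωB97M-V/def2-TZVP: it moves by -1.5 kcal/mol. That move has a median of -1.6 kcal/mol in its class (116 steps computed alike) and runs from -2.4 kcal/mol to -0.6 kcal/mol in eight of ten: this step lies inside that span. Add the class's median to a barrier at M06-2X/def2-TZVP: in eight of ten or more of these steps the sum lay within 1.0 kcal/mol of the barrier at ωB97M-V/def2-TZVP; on a next step of the class allow for as much. This step's own barriers, 45.3 kcal/mol at M06-2X/def2-TZVP and 43.8 kcal/mol at ωB97M-V/def2-TZVP, differ by 1.5 kcal/mol; once the median is added the distance is 0.1 kcal/mol (the sum: 43.7 kcal/mol): within the allowance. This step belongs to the 116 steps counted.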